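`CC[O:6][C@:3]1(C[Si](C)(C)C)[N:4]=[N:9]1>>CC[O:6][C:3]C[Si](C)(C)C.[N:4]#[N:9]`

`CC[O:6][C@@:3]1(COC(C)(C)C)[N:4]=[N:9]1>>CC[O:6][C:3]COC(C)(C)C.[N:4]#[N:9]`

Read from left to right, both reactions drawn here are of one class: each is a loss of dinitrogen from a diazirine to a carbene.

The reacting core is the same in both reactions. Each reactant is a diazirine, a three-membered ring of one carbon and two nitrogen atoms, with a double bond between the two nitrogens. The ring carbon is C3, and the nitrogens are N4 and N9. Outside the ring, C3 carries two substituents: an ethoxy group, bonded through O6, and a methylene carbon. In both reactions the bonds C3-N4 and C3-N9 break, which opens the ring, and no bond forms between atoms that were apart. N4-N9 is drawn double in the reactant and triple in the product. The one group that differs stands on the methylene carbon. In the trimethylsilyl member, that carbon is bonded to the silicon of a trimethylsilyl group; in the tert-butoxy member, it is bonded to the oxygen of a tert-butoxy group. The changed group thus sits on no reacting atom, but one atom removed from C3, on its methylene neighbour. The products are dinitrogen, made up of N4 and N9, and a carbene with C3 as its divalent carbon, still bearing the ethoxy group and the substituted methylene carbon.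

The barriers are given at B3LYP-D3(BJ)/def2-SVP, in the gas phase, all of them; the two barriers have the same kind of zero: the reactant at its lowest located minimum; each structure is optimised at B3LYP-D3(BJ)/def2-SVP, and the harmonic frequencies are computed on it at the same level; two barriers that lie 1.0 kcal/mol or less apart count as too close to call; zero-point-corrected means that the zero-point energy of the harmonic vibrations is added to the electronic energy.

The barriers in electronic energy are 27.1 kcal/mol for the trimethylsilyl member and 25.6 kcal/mol for the tert-butoxy member: the two lie 1.5 kcal/mol apart, and the tert-butoxy member has the lower barrier.

In the zero-point-corrected energy one finds a barrier of 25.2 kcal/mol for the trimethylsilyl member and of 23.2 kcal/mol for the tert-butoxy member; the tert-butoxy member's is the lower by 2.0 kcal/mol.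

From electronic energy to the zero-point-corrected energy the trimethylsilyl member's barrier moves by -1.9 kcal/mol and the tert-butoxy member's by -2.4 kcal/mol; the gap between the two, counted as the tert-butoxy member's barrier less the trimethylsilyl member's, changes from -1.5 kcal/mol to -2.0 kcal/mol, by 0.5 kcal/mol.

For the 102 pairs counted in this class, which 78 reactions make up, the median size of a barrier's move is 2.3 kcal/mol, that of a gap's move 0.1 kcal/mol; 0.2 kcal/mol or less is the move of eight gaps in ten; of the 60 pairs whose gap is called in electronic energy, the order in the zero-point-corrected energy is the same in 58, the reverse in none and too close to call in 2; this pair is among those counted.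

For a further pair of this class, what the gap is in electronic energy serves as the estimate in the zero-point-corrected energy, and eight of ten stay within 0.2 kcal/mol of that; against a gap's 0.1 kcal/mol, a barrier's own median move is 2.3 kcal/mol: twice as much or more; none of these numbers says how accurate the harmonic treatment is.

This pair's own move of the gap, 0.5 kcal/mol, lies beyond the 0.2 kcal/mol that covers eight cases of ten; the tert-butoxy member has the lower barrier in electronic energy and in the zero-point-corrected energy alike: the order holds.

How often such an estimate holds was counted on some computed cases of the class; for further cases it may hold less often.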